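`C[Si](C)(C)O[CH2:9][C:8][O:2]C`

Reading this one as a synthetic chemist, I start with what hangs on the two reacting carbons. C9 carries a trimethylsilyloxy group and two hydrogens, one of them H9. Its neighbour C8 is the carbene carbon; it carries a methoxy group through O2 and has no hydrogen at all. Written out with labels, the step is `C[Si](C)(C)O[CH2:9][C:8][O:2]C>>C[Si](C)(C)O/[CH:9]=[CH:8]\[O:2]C`.

As drawn, from left to right, this step is a 1,2-shift of hydrogen in a singlet carbene.

Reading the two sides against each other, H9 has to change carbons: H9-C8 forms and H9-C9 breaks, and C9-C8 rises to a double bond. The silyl ether oxygen and the methoxy group stay where they are, each on its own carbon. That leaves plenty to ask. How far apart are the carbons and the moving hydrogen at the saddle point? How far has each bond come there? Does the methoxy group on C8 take part? Which carbon gives up electrons as H9 moves? And what does the whole move cost?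

The two ends of the path give the reference lengths: the calculation has H9-C9 measuring 1.11 Å at the reactant end of the path and H9-C8 measuring 1.09 Å at the product end of the path. The optimised saddle point, with a single imaginary frequency of 1247i cm-1, has 1.37 Å for H9-C8 and 1.32 Å for H9-C9 at the transition state.

Now for how far each bond has come. The bond orders are of Wiberg's kind, in the IAO basis and the charges are IAO charges, at B3LYP-D3(BJ)/def2-SVP. The saddle point carries H9-C8 with a bond order of 0.40 at the transition state and H9-C9 with a bond order of 0.48. In terms of progress, H9-C8 has covered 41% of the way to its product bond order, and H9-C9 has covered 47% of the way to its product bond order. Is this saddle point closer to the carbene or to the product? This is a central transition state, and the path runs in one stage.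

Next, the carbon framework and the methoxy group. At the saddle point we find C9-C8 with a bond order of 1.38 at the transition state and O2-C8 with a bond order of 1.23.

On the electrons, compare each carbon at both points. The computed charges include -0.09 e on C9 at the reactant end of the path and -0.01 e on C9 at the transition state. For the carbene carbon they are -0.02 e on C8 at the reactant end of the path and -0.12 e on C8 at the transition state.

So what does the hydrogen move cost? The level is ωB97M-V/def2-TZVP//B3LYP-D3(BJ)/def2-SVP in the gas phase and the energies are given in electronic energy, unless something else is named; a barrier is counted from the reactant at its lowest located minimum. The climb comes out as a barrier of 15.4 kcal/mol in electronic energy above the reactant at its lowest located minimum at ωB97M-V/def2-TZVP//B3LYP-D3(BJ)/def2-SVP in the gas phase.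

Where does the step end? The carbene and its product are separated by a reaction energy in electronic energy between the separate, relaxed molecules of the two sides at ωB97M-V/def2-TZVP//B3LYP-D3(BJ)/def2-SVP in the gas phase that comes to -47.0 kcal/mol.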